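Which bonds have to be made and broken in this step: `Cl[C:9]1=[CH:7][CH:6]=[CH:5][CH2:10][CH2:11]1.CN1C(=O)[CH:12]=[CH:13]C1=O>>Cl[c:9]1[cH:7][cH:6][cH:5][cH:10][cH:11]1.CN1C(=O)[CH2:12][CH2:13]C1=O`?

The step drawn here, read from left to right, is a transfer of two hydrogens from a dihydroarene to an alkene, drawn as one step.

Two bonds form, H10-C12 and H11-C13, and two break, H10-C10 and C11-H11. H10 leaves C10 for C12, and H11 leaves C11 for C13.

Start on the left side with the ring molecule, `Cl[C:9]1=[CH:7][CH:6]=[CH:5][CH2:10][CH2:11]1`: a six-membered carbon ring with a chlorine on C9. Its drawn double bonds are C9-C7 and C6-C5, and C10 and C11 are two adjacent methylene carbons. H10 is one of the two hydrogens on C10, and H11 is one of the two on C11. The other molecule on that side is `CN1C(=O)[CH:12]=[CH:13]C1=O`, a maleimide with a methyl group on nitrogen. Its five-membered ring holds the drawn double bond C12-C13, and C12 and C13 each carry one hydrogen and one carbonyl group.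

Now the right side. The ring molecule has become chlorobenzene, `Cl[c:9]1[cH:7][cH:6][cH:5][cH:10][cH:11]1`, and C10 and C11 each carry one hydrogen there. C10-C11 gains double-bond character as a bond of the benzene ring, and C10-C5, C11-C9 and C7-C6 gain double-bond character too. C9-C7 and C6-C5 lose their drawn double bonds and become bonds of that benzene ring. The other product, `CN1C(=O)[CH2:12][CH2:13]C1=O`, is a succinimide with the same methyl group on nitrogen: C12-C13 drops to a single bond, and C12 and C13 are now methylene carbons, with the former H10 on C12 and the former H11 on C13.

In this class two molecules become two others; each reaction energy is the difference between the separate, relaxed molecules of the two sides: what the product side has, less what the reactant side has; a single level serves throughout, B3LYP-D3(BJ)/def2-SVP in the gas phase, for geometries and harmonic frequencies too; each species counts as an ideal gas at 1 atm, 298.15 K. This step's reaction energy: -40.8 kcal/mol in electronic energy, -39.8 kcal/mol in free energy; the correction is +1.0 kcal/mol. By itself the entropy term is +0.2 kcal/mol: no molecule is gained or lost, so little free motion is traded for vibration or back; the remaining +0.8 kcal/mol of the correction comes from zero-point energy and thermal enthalpy. Over 2,071 computed steps of every class in which two molecules become two others (up to 23 non-hydrogen atoms), around a median of +1.9 kcal/mol, four in five of the corrections lie from +0.1 kcal/mol to +3.7 kcal/mol; so a step of no known class is estimated by its electronic reaction energy plus 1.9 kcal/mol, with 1.8 kcal/mol as the margin. A step run backwards has the opposite correction, though, so that estimate holds only for steps like those counted. Narrowed to this class (42 counted steps) the median correction is +1.2 kcal/mol and four in five fall between +0.2 kcal/mol and +1.7 kcal/mol; this step lies inside that range. With the class known, add 1.2 kcal/mol to a further step's electronic reaction energy to get the one in free energy, with a margin of 1.0 kcal/mol, that range's farthest reach from its median; both margins are on the correction between the two kinds of energy, neither on the level's own error. The coarser rule, worked on this step, gives -38.9 kcal/mol where the calculation has -39.8 kcal/mol: 0.9 kcal/mol apart, inside the coarser rule's margin of 1.8 kcal/mol. Worked with the class's median, -40.8 kcal/mol plus 1.2 kcal/mol comes to -39.6 kcal/mol, 0.2 kcal/mol from the computed -39.8 kcal/mol, inside the class's margin of 1.0 kcal/mol; on this step the class's rule is the closer of the two.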